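Problem as set: take `O[CH2:6][CH:3]=[O:2].CC[N:8]=[CH2:4]>>[H]/[C-:3]=[O+:2]/[CH2:4][N:8](CC)[CH2:6]O`. How high is the barrier, and how long are C6-N8, O2-C4 and C6-C3 at the transition state? For the convention, the level is B3LYP-D3(BJ)/def2-SVP in the gas phase and the energies are given in electronic energy, unless something else is named; a barrier is counted from the separated molecules.

Solution. Start with who is who: partner A is `[O:2]=[CH:3][CH2:6]O`, which bears O2, C3 and C6, and partner B is `[CH2:4]=[N:8]CC`, which bears C4 and N8. Reading the drawn structures, C6-N8 forms, O2-C4 forms and C6-C3 breaks. The hydroxymethyl carbon C6 leaves the aldehyde carbon and ends up on nitrogen, and C3 keeps only its hydrogen and O2. The reacting atoms form a ring of five atoms at the transition state.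

What would one say from the structures alone? The forecaster reasoned that cutting an unactivated carbon-carbon single bond to leave a carbene-like carbon should be very costly. It thought that the hydroxyl group on the migrating carbon would give scant help. The forecaster expected a product lying well above the reactants, and it inferred a late transition state from that. The breaking bond should then be clearly stretched, and the forecaster pictured the oxygen as largely committed to the imine carbon by that point.

Now the energy question. The optimised saddle point has a barrier in electronic energy above the separated molecules at B3LYP-D3(BJ)/def2-SVP in the gas phase that comes to 90.4 kcal/mol. On the height, the blind forecast of 55.0 kcal/mol for the barrier in electronic energy above the separated molecules at B3LYP-D3(BJ)/def2-SVP in the gas phase was 35.4 kcal/mol too low. Where does the cost sit? Splitting the barrier by partner, the 85.7 kcal/mol of electronic energy to distort partner A, the 4.6 kcal/mol of electronic energy to distort partner B and the electronic interaction energy of 0.1 kcal/mol between them add up to the barrier of 90.4 kcal/mol in electronic energy above the separated molecules at B3LYP-D3(BJ)/def2-SVP in the gas phase.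

Next the geometry. The saddle point shows 1.85 Å for C6-N8 and 2.34 Å for O2-C4 and 2.22 Å for C6-C3 at the transition state. The forecast of 2.20 Å for C6-C3 was 0.02 Å too short, which counts as a hit. For the oxygen end, the forecast of 1.85 Å for O2-C4 was 0.49 Å too short.

How far has each bond got? A note on terms: by bond order is meant the Wiberg bond order in the IAO basis, by charge the IAO charge. In the calculation C6-C3 has made 64% of its change in bond order at the transition state, and C6-N8 has made 52% of its change in bond order. By the same count, O2-C4 has made 20% of its change in bond order. As to the sequence, along the path C6-C3 changes before O2-C4, and along the path C6-N8 changes before O2-C4. On the position along the path, this is a central transition state. That is earlier than the forecaster expected.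

The answer: a barrier of 90.4 kcal/mol in electronic energy above the separated molecules at B3LYP-D3(BJ)/def2-SVP in the gas phase; C6-N8 at 1.85 Å and O2-C4 at 2.34 Å and C6-C3 at 2.22 Å at the transition state. On the same geometries the more reliable ωB97M-V/def2-TZVP puts this step's barrier about 8 kcal/mol higher than B3LYP-D3(BJ)/def2-SVP does, which would make it about 98 kcal/mol.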